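Which groups sit on the reacting atoms? The step is drawn as `C/[CH:2]=[C:9](\CC#N)[O:4][B:8](C)C.C[CH:5]=[O:3]>>C[C@H:2]([C:9](CC#N)=[O:4])[C@@H:5](C)[O:3][B:8](C)C`. The step drawn here, read from left to right, is an aldol addition of a boron enolate to an aldehyde over a ring of six in which boron passes from the enolate's oxygen to the aldehyde's.

What does each molecule on the left carry? In the enolate `C/[CH:2]=[C:9](\CC#N)[O:4][B:8](C)C`, C2 bears a methyl group and a hydrogen and is joined by a double bond to C9. C9 bears a cyanomethyl group and O4, and O4 bears B8, which carries two methyl groups. In the aldehyde `C[CH:5]=[O:3]`, C5 bears a methyl group and a hydrogen and is joined by a double bond to O3.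

What stands on the right? The product is a single molecule, `C[B:8](C)[O:3][C@H:5](C)[C@H:2](C)[C:9](=[O:4])CC#N`. It is a ketone: C9 is the ketone carbon, bonded to the cyanomethyl group and to C2. C2 and C5 are both stereocentres, each with a methyl group and a hydrogen. C5 also bears O3, and O3 bears B8 with its two methyl groups.

Which bonds differ between the two sides? Two bonds form: C2-C5 is a new carbon-carbon bond, and B8-O3 is a new bond to boron. O4-B8 breaks. C9-O4 rises to a double bond. C2-C9 drops to a single bond, and O3-C5 drops to a single bond.

The energies are electronic, in the gas phase; both levels are run on one set of geometries, from B3LYP-D3(BJ)/def2-SVP; each reaction energy is taken between the separate, relaxed molecules of the two sides. This step's reaction energy is -29.5 kcal/mol at M06-2X/def2-TZVP and -29.9 kcal/mol at ωB97M-V/def2-TZVP; that is a shift of -0.4 kcal/mol. Within the class, over 54 counted steps, the shift has its median at -0.7 kcal/mol; -1.0 kcal/mol to -0.2 kcal/mol holds eight of ten; this step, one of those counted, lies inside that span. As to a further step of the class, its reaction energy at M06-2X/def2-TZVP less 0.7 kcal/mol stands for the one at ωB97M-V/def2-TZVP, usually to within 0.5 kcal/mol, that span's farthest reach from its median; it is the shift's spread that the margin measures: how near either level comes to the true value is another matter. For this step the rule yields -29.5 kcal/mol less 0.7 kcal/mol, that is -30.2 kcal/mol; the value computed at ωB97M-V/def2-TZVP is -29.9 kcal/mol, a gap of 0.3 kcal/mol, inside the margin.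

How often such an estimate holds was counted on some computed cases of the class; for further cases it may hold less often.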